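Let us start with what the board shows, and draw the propyl member as a reaction: `CCC[C:8](=O)[O:7]/[CH:3]=[CH:6]\[C:1](C)=[O:4]>>CCC[C:8](=O)[O:4]/[C:1](C)=[CH:6]\[CH:3]=[O:7]`. On the left, C8 carries the propyl group and its own carbonyl oxygen, and it is bonded to O7. O7 sits on the alkene carbon C3, C3 is double-bonded to C6, and C6 is joined to the ketone carbon C1, which bears a methyl group and O4. Across the arrow we see O4-C8 form and O7-C8 break. C3-O7 rises to a double bond and O4-C1 drops to a single bond. In the backbone, C1-C6 rises to a double bond and C6-C3 drops to a single bond.

Our second member is `C[C:1](=[O:4])/[CH:6]=[CH:3]\[O:7][CH:8]=O`, with the same backbone and a hydrogen on C8 where the other member has the propyl group. The varied group stands right on C8, the atom where O4-C8 forms and O7-C8 breaks.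

What would one expect from the structures alone? The forecaster reasoned that a formyl carbon should be the stronger electrophile toward O4. It thought the propyl group would push electron density into the carbonyl and weaken C8 as an electrophile. It assumed the hydrogen would offer essentially no resistance to the approach of O4. The forecaster expected the propyl group to need room at C8. The forecaster concluded that the hydrogen member should have the lower barrier and guessed a figure for the gap.

Barriers are counted from the reactant at its lowest located minimum; unless something else is named they are given in electronic energy, in the gas phase, at ωB97M-V/def2-TZVP//B3LYP-D3(BJ)/def2-SVP. The order of the pair: the blind forecast that the hydrogen member would have the lower barrier holds: the barrier in electronic energy above the reactant at its lowest located minimum at ωB97M-V/def2-TZVP//B3LYP-D3(BJ)/def2-SVP in the gas phase for the hydrogen member, 15.9 kcal/mol, is lower than that for the propyl member, 17.0 kcal/mol. Counted across the pair, the barrier in electronic energy above the reactant at its lowest located minimum at ωB97M-V/def2-TZVP//B3LYP-D3(BJ)/def2-SVP in the gas phase of the propyl member lies 1.1 kcal/mol above that of the hydrogen member. The blind forecast of 3.0 kcal/mol for the gap by which the hydrogen member would lie below the other, both barriers taken in electronic energy above the reactant at its lowest located minimum at ωB97M-V/def2-TZVP//B3LYP-D3(BJ)/def2-SVP in the gas phase, came out 1.9 kcal/mol too large, which counts as a hit.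

Now we put the two transition states up on the board. The bond orders are of Wiberg's kind, in the IAO basis, at B3LYP-D3(BJ)/def2-SVP. The bonds to ask about are the two at the changed carbon, O4-C8 for the incoming oxygen and O7-C8 for the outgoing one. For these two bonds and their mean, the two members are about the same in the mean share of their change in bond order that the two forming and breaking bonds have made, the share of its change in bond order that O4-C8 has made and the share of its change in bond order that O7-C8 has made, all at the transition state. Next we look at how evenly the two bonds move, and here the synchronicity at the transition state of the propyl member, 0.92, is smaller than that at the transition state of the hydrogen member, 1.00. Where along the path do we stand? The transition state is central in both members. And where does the step end? The reaction energy in electronic energy between the separate, relaxed molecules of the two sides at ωB97M-V/def2-TZVP//B3LYP-D3(BJ)/def2-SVP in the gas phase for the hydrogen member, 2.7 kcal/mol, and that for the propyl member, 2.3 kcal/mol, are about the same. One last pair of barriers goes on the board: the barrier in electronic energy above the reactant at its lowest located minimum at B3LYP-D3(BJ)/def2-SVP in the gas phase for the hydrogen member, 14.5 kcal/mol, and that for the propyl member, 14.5 kcal/mol, are about the same.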